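`CC(C)[C:1]([C:2](C)=[O:4])=[C:8]=[O:5].CO[C:7]#[CH:6]>>CO[c:7]1[c:8](=[O:5])[c:1](C(C)C)[c:2](C)[o:4][cH:6]1`

`CC(C)[C:1]([C:2](C)=[O:4])=[C:8]=[O:5].C[C:7]#[CH:6]>>CC(C)[c:1]1[c:2](C)[o:4][cH:6][c:7](C)[c:8]1=[O:5]`

The two reactions shown share their class: either one, taken from left to right as drawn, is a [4+2] cycloaddition of an alpha-oxoketene with an alkyne to a 4H-pyran-4-one.

The single change between the two reactions is the group on C7: a methoxy group, bonded through its oxygen, in the methoxy member, and a methyl group in the methyl member. The left-hand side of each reaction holds two molecules. One is the alpha-oxoketene, in which C1 carries an isopropyl group, is double-bonded to the ketene carbon C8 with its oxygen O5, and is bonded to the acetyl carbon C2 with its oxygen O4. The other is a terminal alkyne, with hydrogen on C6 and the varied group on C7. The right-hand side of each reaction holds one molecule, a six-membered ring of C1, C2, O4, C6, C7 and C8, with O5 outside the ring on C8. In both members, O4-C6 and C8-C7 are new bonds. O4-C2 drops to a single bond, as does C1-C8. C2-C1 rises to a double bond. C6-C7 drops from a triple to a double bond. On the left-hand side the varied group sits on the alkyne carbon C7. On the right-hand side it sits on the same atom, now the ring carbon between C6 and C8. It is therefore attached directly to an atom whose bonds change.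

Right-hand side less left-hand side, taken between the separate, relaxed molecules of the two sides: that is either member's reaction energy; what is compared throughout is the reaction energy at B3LYP-D3(BJ)/def2-SVP in the gas phase; a difference of 1.0 kcal/mol or less is too close to call; above that, the lower reaction energy is the more negative or less positive one; the structures of reactants and products were optimised once, at B3LYP-D3(BJ)/def2-SVP, and their harmonic frequencies come from that level too; free energy is meant at 298.15 K, with each molecule as an ideal gas at 1 atm; where two molecules become one, the free motion of two is traded for vibration in one, and the entropy so lost puts the reaction energy in free energy above the electronic one. The methoxy member has a reaction energy of -66.0 kcal/mol in electronic energy, the methyl member one of -62.3 kcal/mol: a difference of 3.7 kcal/mol, and the methoxy member lies lower. The reaction energies in free energy are -45.3 kcal/mol (the methoxy member) and -42.9 kcal/mol (the methyl member): the methoxy member is lower in reaction energy by 2.4 kcal/mol. Run the methyl member's reaction forwards and the methoxy member's backwards, on paper: the energy of that exchange is the methyl member's reaction energy less the methoxy member's. The shifts from electronic energy to free energy are +20.7 kcal/mol (the methoxy member) and +19.4 kcal/mol (the methyl member): the difference goes from +3.7 kcal/mol to +2.4 kcal/mol, a change of 1.3 kcal/mol. For this class the count runs over 333 pairs, which draw on 229 reactions: 0.5 kcal/mol is the median size of a difference's change, 18.8 kcal/mol that of a reaction energy's shift; in eight pairs out of ten the change is 1.1 kcal/mol or less; 217 pairs can be ranked in electronic energy, and in free energy the ranking is unchanged in 201, reversed in none and lost, as too close, in 16; this pair is part of that count. Given a further pair from this class, the difference in electronic energy serves as the estimate in free energy, to within 1.1 kcal/mol eight times out of ten; the lower member stays the lower in 201 of 217 pairs that can be ranked; the 0.5 kcal/mol of a difference compares with 18.8 kcal/mol for a reaction energy on its own: at least double; whether the harmonic treatment is right in itself, these counts do not say. In this pair the difference changes by 1.3 kcal/mol, outside the rule's 1.1 kcal/mol; in electronic energy as in free energy, the lower reaction energy belongs to the methoxy member.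

How often such an estimate holds was counted on some computed cases of the class; for further cases it may hold less often.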